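`C[Si](C)(C)O[C:2]1=[CH:5][C@@H:6](C)[S:1](=O)(=O)[CH2:3]1`

The one change is the group on C2: trimethylsiloxy in one ring, difluoromethyl in the other. The trimethylsiloxy member reacts as `C[Si](C)(C)O[C:2]1=[CH:5][C@@H:6](C)[S:1](=O)(=O)[CH2:3]1>>C[Si](C)(C)O[C:2](/[CH:5]=[CH:6]/C)=[CH2:3].O=[S:1]=O`, and the difluoromethyl member as `C[C@H:6]1[CH:5]=[C:2](C(F)F)[CH2:3][S:1]1(=O)=O>>C/[CH:6]=[CH:5]/[C:2](C(F)F)=[CH2:3].O=[S:1]=O`. Each ring has five atoms: S1, C3, C2, C5 and C6. S1 carries two oxygens, C3 is a ring methylene, C6 carries a methyl group, and C2 and C5 share the double bond. Two bonds break, C6-S1 and C3-S1. Sulfur dioxide leaves, and an open chain with two carbon-carbon double bonds remains, a diene.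

Where does the changed group sit relative to all this? C2 is in neither breaking bond. It stands right next to C3, which loses its bond to S1, and C5 lies between it and C6. C2 is also part of the shift in the double bonds: in the drawing, C5-C2 drops to a single bond, while C2-C3 rises to a double bond, as does C6-C5.

What does the swap do to the barrier? Which breaking bond answers at the transition state, the one beside the group or the one across the ring? And where does the step end?

For the energies, the level is ωB97M-V/def2-TZVP//B3LYP-D3(BJ)/def2-SVP in the gas phase, the energies are given in electronic energy and a barrier is counted from the reactant at its lowest located minimum, unless something else is named. With the group on C2 swapped, from the trimethylsiloxy member to the difluoromethyl member the barrier in electronic energy above the reactant at its lowest located minimum at ωB97M-V/def2-TZVP//B3LYP-D3(BJ)/def2-SVP in the gas phase goes up by 3.1 kcal/mol, from 29.4 kcal/mol to 32.5 kcal/mol.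

Now the two transition states, bond by bond. For how far a bond has changed, by bond order is meant the Wiberg bond order in the IAO basis, at B3LYP-D3(BJ)/def2-SVP. The bond beside the group comes up next, and at this bond C3-S1 at the transition state of the difluoromethyl member, 2.18 Å, is longer than that bond at the transition state of the trimethylsiloxy member, 2.05 Å. Across the ring, on the carbon with the methyl group, C6-S1 at the transition state of the trimethylsiloxy member, 2.43 Å, and that bond at the transition state of the difluoromethyl member, 2.45 Å, are about the same.

Which bond has come further in each ring? At the transition state of the trimethylsiloxy member, C6-S1 is further along than C3-S1, and at the transition state of the difluoromethyl member, C6-S1 is further along than C3-S1. Taking both breaking bonds as a pair, the mean share of their change in bond order that the two breaking bonds have made at the transition state of the trimethylsiloxy member, 47%, is smaller than that at the transition state of the difluoromethyl member, 54%. How evenly do they change? Here the synchronicity at the transition state of the difluoromethyl member, 0.81, is larger than that at the transition state of the trimethylsiloxy member, 0.72. For the place of the saddle point along the path, the transition state is central in both members.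

The step ends with the diene and sulfur dioxide apart, and for that end point the reaction energy in electronic energy between the separate, relaxed molecules of the two sides at ωB97M-V/def2-TZVP//B3LYP-D3(BJ)/def2-SVP in the gas phase for the trimethylsiloxy member, 16.6 kcal/mol, and that for the difluoromethyl member, 16.7 kcal/mol, are about the same. The method used for the structures gives its own pair of barriers: the barrier in electronic energy above the reactant at its lowest located minimum at B3LYP-D3(BJ)/def2-SVP in the gas phase for the trimethylsiloxy member, 15.1 kcal/mol, is lower than that for the difluoromethyl member, 19.2 kcal/mol.

And the C3-S1 distance at the transition state, does it go with the barrier?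

In this pair the lower barrier in electronic energy above the reactant at its lowest located minimum at ωB97M-V/def2-TZVP//B3LYP-D3(BJ)/def2-SVP in the gas phase goes with the shorter C3-S1 distance at the transition state.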